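`FC(F)[C:6]1=[CH:2][C:3](=[O:1])[C:8](=[O:5])[O:9]1>>FC(F)[C:6]([CH:2]=[C:3]=[O:1])=[O:9].[C-:8]#[O+:5]`

`CC(=O)O[C:6]1=[CH:2][C:3](=[O:1])[C:8](=[O:5])[O:9]1>>CC(=O)O[C:6]([CH:2]=[C:3]=[O:1])=[O:9].[C-:8]#[O+:5]`

As drawn, from left to right, either reaction is a loss of carbon monoxide from a furan-2,3-dione to an alpha-oxoketene.

What stays the same in the difluoromethyl member and the acetoxy member is the ring and what happens to it. Each starting molecule is a five-membered ring holding one oxygen and two carbonyl groups side by side. Going round it, O9 is bonded to C8, which carries O5; C8 is bonded to C3, which carries O1; C3 is bonded to C2, and C2 is double-bonded to C6, which closes the ring back to O9. Two bonds break, O9-C8 and C8-C3, and no new bond forms between atoms that were apart. That frees C8 with O5 as carbon monoxide, and C8-O5 becomes its triple bond. The ring opens into a chain: O9-C6 rises to a double bond, C2-C6 drops to a single bond and C3-C2 rises to a double bond. The chain carries a ketene at C2, C3 and O1, and a carbonyl at C6 and O9. The one thing changed is the group on C6: a difluoromethyl group, bonded through its carbon, in the difluoromethyl member, and an acetoxy group, bonded through its oxygen, in the acetoxy member. C6 is neither of the atoms whose bonds break; it stands next to O9, which loses its bond to C8.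

Two barriers that lie 1.0 kcal/mol or less apart count as too close to call; the zero of both barriers is the reactant at its lowest located minimum; all barriers here are electronic energies in the gas phase; the energies at both levels rest on the geometries optimised at B3LYP-D3(BJ)/def2-SVP.

At M06-2X/def2-TZVP the barrier is 25.2 kcal/mol for the difluoromethyl member and 22.1 kcal/mol for the acetoxy member: the two lie 3.1 kcal/mol apart, and the acetoxy member has the lower barrier.

The difluoromethyl member's barrier stands at 24.6 kcal/mol and the acetoxy member's at 20.9 kcal/mol at ωB97M-V/def2-TZVP: the two lie 3.7 kcal/mol apart, and the acetoxy member has the lower barrier.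

From M06-2X/def2-TZVP to ωB97M-V/def2-TZVP the difluoromethyl member's barrier moves by -0.6 kcal/mol and the acetoxy member's by -1.2 kcal/mol; the gap between the two, counted as the acetoxy member's barrier less the difluoromethyl member's, changes from -3.1 kcal/mol to -3.7 kcal/mol, by 0.6 kcal/mol.

Across 345 counted pairs of 238 reactions in this class, the sizes of the moves have these medians: 1.2 kcal/mol for a barrier, 0.2 kcal/mol for a gap; for eight of ten gaps the move is 0.6 kcal/mol or less; 196 of the pairs have a gap that is called at M06-2X/def2-TZVP: at ωB97M-V/def2-TZVP the order is kept in 186 of these, turned round in none and too close to call in 10; this pair is among those counted.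

Turning to a further pair of the class, the gap at ωB97M-V/def2-TZVP is usually found within 0.6 kcal/mol of the gap at M06-2X/def2-TZVP; against a gap's 0.2 kcal/mol, a barrier's own median move is 1.2 kcal/mol: twice as much or more; these numbers are on the change of level alone, not on how true either level is.

For this pair the gap's move is 0.6 kcal/mol: within the 0.6 kcal/mol that covers eight cases of ten; the order of the two holds, with the acetoxy member the lower at M06-2X/def2-TZVP as at ωB97M-V/def2-TZVP.

How often such an estimate holds was counted on some computed cases of the class; for further cases it may hold less often.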